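`Fc1cc(F)cc([C@H:7]([CH:8]=[CH2:6])[O:5][C:4](C(F)(F)F)=[NH:2])c1`

Notes to self on this step. C7 carries a hydrogen, an aryl ring with two fluorines, a vinyl group made of C8 and C6, and the oxygen O5. O5 leads on to C4, which bears the trifluoromethyl group and a double bond to N2, and N2 carries one hydrogen.

The reaction as drawn: `Fc1cc(F)cc([C@H:7]([CH:8]=[CH2:6])[O:5][C:4](C(F)(F)F)=[NH:2])c1>>Fc1cc(F)cc(/[CH:7]=[CH:8]/[CH2:6][NH:2][C:4](C(F)(F)F)=[O:5])c1`.

As drawn, from left to right, this step is a [3,3]-sigmatropic rearrangement of an allylic imidate to an amide (the Overman type).

Reading the two sides, N2-C6 forms and O5-C7 breaks. C4-O5 rises to a double bond and N2-C4 drops to a single bond. C7-C8 rises to a double bond and C8-C6 drops to a single bond. At the transition state the reacting atoms form a ring of six atoms, in the chair shape.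

The forecaster reasoned that the trifluoromethyl group on C4 would make the bond from O5 to C7 more willing to stretch. It expected some dissociative character at the saddle point, with partial positive charge on C7. The forecaster thought that the benzylic position of C7 should help, and it judged that the two ring fluorines would limit that help. The forecaster inferred a height for the barrier from these points. For the reaction energy, two effects should favour the product. The first should be the swap of a carbon-nitrogen double bond and a carbon-oxygen single bond for a carbon-oxygen double bond and a carbon-nitrogen single bond. The second should be the new alkene, which would be conjugated with the aryl ring and disubstituted. The forecaster expected a downhill step.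

Now the height of the climb. Unless something else is named, an energy here is an electronic energy at ωB97M-V/def2-TZVP on geometries from B3LYP-D3(BJ)/def2-SVP in the gas phase and a barrier is counted from the reactant at its lowest located minimum. The calculation finds a barrier of 34.1 kcal/mol at ωB97M-V/def2-TZVP//B3LYP-D3(BJ)/def2-SVP in the gas phase, in electronic energy, above the reactant at its lowest located minimum. The blind forecast of 27.0 kcal/mol for the barrier in electronic energy above the reactant at its lowest located minimum at ωB97M-V/def2-TZVP//B3LYP-D3(BJ)/def2-SVP in the gas phase proved 7.1 kcal/mol too low.

The kind of energy comes next, starting from that bare electronic value. The first stop is a barrier of 32.9 kcal/mol at ωB97M-V/def2-TZVP//B3LYP-D3(BJ)/def2-SVP in the gas phase, in electronic energy with zero-point energy, above the reactant at its lowest located minimum. The enthalpy of activation is the enthalpy of the saddle point minus that of the reactant, which means the electronic difference plus zero-point and thermal terms. Its value here is a barrier of 32.6 kcal/mol at ωB97M-V/def2-TZVP//B3LYP-D3(BJ)/def2-SVP in the gas phase, in enthalpy, above the reactant at its lowest located minimum. Free energy brings a barrier of 33.2 kcal/mol at ωB97M-V/def2-TZVP//B3LYP-D3(BJ)/def2-SVP in the gas phase, in free energy (harmonic, 1 atm), above the reactant at its lowest located minimum. Treating the low modes separately gives a barrier of 33.2 kcal/mol at ωB97M-V/def2-TZVP//B3LYP-D3(BJ)/def2-SVP in the gas phase, in free energy (low modes after Grimme, 1 atm), above the reactant at its lowest located minimum. Changing the standard state as well gives a barrier of 33.2 kcal/mol at ωB97M-V/def2-TZVP//B3LYP-D3(BJ)/def2-SVP in the gas phase, in free energy (low modes after Grimme, 1 M), above the reactant at its lowest located minimum.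

Now the starting point of the count. One molecule reacts here, and the path begins in a minimum of its own. From that starting point the climb comes to a barrier of 26.2 kcal/mol at ωB97M-V/def2-TZVP//B3LYP-D3(BJ)/def2-SVP in the gas phase, in electronic energy, above the minimum at the reactant end of the path.

Last, where the step leads. The step has a reaction energy of -18.6 kcal/mol at ωB97M-V/def2-TZVP//B3LYP-D3(BJ)/def2-SVP in the gas phase, in electronic energy, between the reactant and the product, each at its lowest located minimum. The blind forecast of -19.0 kcal/mol for the reaction energy in electronic energy between the reactant and the product, each at its lowest located minimum at ωB97M-V/def2-TZVP//B3LYP-D3(BJ)/def2-SVP in the gas phase proved 0.4 kcal/mol too low, which counts as a hit. The path shows a reaction energy of -26.4 kcal/mol at ωB97M-V/def2-TZVP//B3LYP-D3(BJ)/def2-SVP in the gas phase, in electronic energy, between the minima at the two ends of the path. The optimisation level gives a reaction energy of -30.4 kcal/mol at B3LYP-D3(BJ)/def2-SVP in the gas phase, in electronic energy, between the minima at the two ends of the path.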